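What is the barrier of the step `CCC/C(C)=[C:2]1/[CH2:1][C:9](=O)[O:3]1>>CCCC(C)=[C:2]=[CH2:1].O=[C:9]=[O:3]`, and what does that number mean? C2 carries the exocyclic double bond, and the outer carbon of that bond bears a methyl and a propyl group. C1 is a methylene group between C2 and C9. C9 carries the carbonyl oxygen, and O3 links C9 to C2. The beta-lactone ring has four members.

Across the step, C1-C9 and O3-C2 break. C1-C2 rises to a double bond, and so does C9-O3. The exocyclic double bond stays on C2, which gives the allene, while C9 leaves with both its oxygens as carbon dioxide. As drawn, from left to right, this step is a loss of carbon dioxide from a 4-alkylidene beta-lactone to an allene.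

From these structures one would expect the opening of the four-membered ring to release energy. The forecaster reasoned that forming carbon dioxide should release more. The allene should give some of that back, but the balance should still be exothermic. For the barrier, the forecaster expected help from the alkylidene group. It reasoned that positive character at C2 should be stabilised by the exocyclic double bond and its alkyl groups as O3-C2 stretches, but it was mistaken about the double bond: C2 is vinylic, so the emptying orbital is orthogonal to that π bond and cannot conjugate with it. On the forecaster's premise, the barrier should lie below that of a plain beta-lactone.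

For the numbers that come next, unless something else is named, an energy here is an electronic energy at ωB97M-V/def2-TZVP on geometries from B3LYP-D3(BJ)/def2-SVP in the gas phase, and a barrier is counted from the reactant at its lowest located minimum. The calculation finds a 48.5 kcal/mol barrier in electronic energy above the reactant at its lowest located minimum at ωB97M-V/def2-TZVP//B3LYP-D3(BJ)/def2-SVP in the gas phase. On the height of the saddle point, the blind forecast of 30.0 kcal/mol for the barrier in electronic energy above the reactant at its lowest located minimum at ωB97M-V/def2-TZVP//B3LYP-D3(BJ)/def2-SVP in the gas phase was 18.5 kcal/mol too low.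

That figure belongs to one level among several, and on the geometries optimised at B3LYP-D3(BJ)/def2-SVP, the saddle point's and those of the minima on both sides, the barrier in electronic energy above the reactant at its lowest located minimum in the gas phase comes to 44.4 kcal/mol at B3LYP-D3(BJ)/def2-SVP, 44.6 kcal/mol at B3LYP/6-31G(d), 47.4 kcal/mol at ωB97X-D/6-311+G(d,p), 48.8 kcal/mol at ωB97X-D/def2-TZVP and 48.5 kcal/mol at ωB97M-V/def2-TZVP. Taking the levels one at a time, in electronic energy in the gas phase, the change from B3LYP-D3(BJ)/def2-SVP to B3LYP/6-31G(d)//B3LYP-D3(BJ)/def2-SVP moves the barrier, counted from the reactant at its lowest located minimum, by 0.2 kcal/mol, which counts as about the same. Next, in electronic energy in the gas phase, the change from B3LYP-D3(BJ)/def2-SVP to ωB97X-D/6-311+G(d,p)//B3LYP-D3(BJ)/def2-SVP raises the barrier, counted from the reactant at its lowest located minimum, by 3.0 kcal/mol. Then in electronic energy in the gas phase, the change from B3LYP-D3(BJ)/def2-SVP to ωB97X-D/def2-TZVP//B3LYP-D3(BJ)/def2-SVP raises the barrier, counted from the reactant at its lowest located minimum, by 4.4 kcal/mol.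

What remains is where the step leads. The path ends with a reaction energy of -2.5 kcal/mol in electronic energy between the minima at the two ends of the path at B3LYP-D3(BJ)/def2-SVP in the gas phase. The same path has a reaction energy of -0.4 kcal/mol in electronic energy between the minima at the two ends of the path at ωB97M-V/def2-TZVP//B3LYP-D3(BJ)/def2-SVP in the gas phase. Separation brings a reaction energy of 2.0 kcal/mol in electronic energy between the separate, relaxed molecules of the two sides at ωB97M-V/def2-TZVP//B3LYP-D3(BJ)/def2-SVP in the gas phase. The blind forecast of -15.0 kcal/mol for the reaction energy in electronic energy between the separate, relaxed molecules of the two sides at ωB97M-V/def2-TZVP//B3LYP-D3(BJ)/def2-SVP in the gas phase was 17.0 kcal/mol too low.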